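Let us start with what we can read straight off the board. `C[CH:1]=[N+:5]=[N-:7].CCO[C:9]1=[CH:6]CCC1>>CCO[C@@:9]12CCC[C@@H:6]1[C@@H:1](C)[N:5]=[N:7]2` On the left we have a chain of three atoms: C1, then N5, then N7. C1 carries a methyl group and one hydrogen and stands doubly bonded to N5, and N5 stands doubly bonded to N7, which ends the chain and carries nothing else. On the right we have a ring of five carbons holding one double bond, C6-C9. C9 carries the ethoxy group through its oxygen, and C6 carries one hydrogen. The other three ring carbons are plain methylene groups.

Now we compare the two sides of the arrow. Two bonds form: C1-C6 is a new bond, and N7-C9 is a new bond. C6-C9 drops to a single bond, and C1-N5 drops to a single bond. C1, N5, N7, C9 and C6 now make up a second ring of five atoms, and it shares C6 and C9 with the carbocycle. The ethoxy group stays on C9 and the methyl group stays on C1, so these two carbons, and C6 as well, end up with four different neighbours.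

The step drawn here, read from left to right, is a 1,3-dipolar cycloaddition of a diazo compound to an alkene.

We fix what our numbers mean and then go along the path from the reactant end. For the energies, unless something else is named, barriers are counted from the complex of the two partners and given in electronic energy, in the gas phase, at B3LYP-D3(BJ)/def2-SVP. For the bonds, by bond order is meant the Wiberg bond order in the IAO basis.

Where does the transition state lie? 31% of the stretch of the path in which the bonds change lies before the transition state. What do C1-C6 and N7-C9 look like at that place? The point at 31% of the stretch of the path in which the bonds change has an electronic energy at B3LYP-D3(BJ)/def2-SVP in the gas phase of 18.0 kcal/mol above the complex of the two partners, with 2.23 Å for C1-C6 (bond order 0.33), 2.40 Å for N7-C9 (0.24). How high is the barrier? For this climb we have a barrier of 18.0 kcal/mol above the complex of the two partners, in electronic energy at B3LYP-D3(BJ)/def2-SVP in the gas phase. Beside it stands a barrier of 19.8 kcal/mol above the complex of the two partners, in electronic energy at ωB97M-V/def2-TZVP//B3LYP-D3(BJ)/def2-SVP in the gas phase. How far have the two forming bonds come at the transition state? At the transition state the two forming bonds stand, on average, at 30% of their change in bond order; under 40% counts as early and over 60% as late, so it is early; the per cent of the stretch measures something else, the place on the way. The path runs in one stage.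

Now we turn once more to the atoms C1, C6, N7 and C9. The point at 97% of the stretch of the path in which the bonds change has an electronic energy at B3LYP-D3(BJ)/def2-SVP in the gas phase of 25.1 kcal/mol below the complex of the two partners, with 1.56 Å for C1-C6 (bond order 0.97), 1.68 Å for N7-C9 (0.82). At 97% of that stretch the path is not yet at its end: the energy there lies 5.8 kcal/mol above the minimum at the product end of the path. The calculation gives a reaction energy of -30.9 kcal/mol between the minima at the two ends of the path, in electronic energy at B3LYP-D3(BJ)/def2-SVP in the gas phase. On the same geometries the more reliable ωB97M-V/def2-TZVP gives this step a reaction energy of -40.3 kcal/mol.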